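The bonds to be made and broken are named by the labels of the drawn reaction, `C[C:4](=[O:2])/[C:3]([N+](=O)[O-])=[C:7](/C)[CH3:6]>>C/[C:4]([OH:2])=[C:3](\[N+](=O)[O-])[C:7](C)=[CH2:6]`. As drawn, from left to right, this step is a [1,5] sigmatropic shift of hydrogen from a methyl group, cis to the carbonyl group, to the oxygen of an enone or enal, giving a dienol. H6-O2 is the new bond on the product side, and H6-C6 is the bond that is gone. Each side holds one molecule, and the two are isomers. The reactant, `C[C:4](=[O:2])[C:3](=[C:7](C)[CH3:6])[N+](=O)[O-]`, is an enone: C4 is its carbonyl carbon, O2 its carbonyl oxygen, and C3 and C7 are the two carbons of its alkene. C6 is one of the two methyl carbons on C7, the one that holds H6. The product, `[CH2:6]=[C:7](C)/[C:3](=[C:4](/C)[OH:2])[N+](=O)[O-]`, is a dienol, in which O2 is the hydroxyl oxygen bearing the former H6 and C6 is a methylene end. C6 carries three hydrogens in the reactant and two in the product; O2 carries none in the reactant and one in the product. C4-O2 drops to a single bond, and C3-C4 rises to a double bond. C7-C3 drops to a single bond, and C6-C7 rises to a double bond. C3 bears a nitro group, drawn with a positive formal charge on nitrogen and a negative formal charge on one of its oxygens. C4 bears a methyl group, and C7 bears the second methyl group. Both reaction energies are differences between the reactant and the product, each at its lowest located minimum, product side less reactant side; geometries, harmonic frequencies and energies are all computed at B3LYP-D3(BJ)/def2-SVP in the gas phase; the class is one in which one molecule becomes another. This step has an electronic reaction energy of 6.8 kcal/mol; with zero-point energy it stands at 7.6 kcal/mol: a correction of +0.8 kcal/mol. Zero-point energy is what vibrations hold even at absolute zero; no molecule is gained or lost here, so the correction reflects stiffer or softer vibrations, not more or fewer of them. Whatever the class, over 14,077 computed steps in which one molecule becomes another, the largest with 26 non-hydrogen atoms, the middle one of the corrections is 0.0 kcal/mol; four in five stay between -0.9 kcal/mol and +1.8 kcal/mol; for a step whose class is not counted, that gives: the electronic reaction energy as it stands, margin 1.8 kcal/mol. In this one class 153 steps are counted: median correction +0.8 kcal/mol, four fifths of them between +0.5 kcal/mol and +1.0 kcal/mol; the step told here stands inside that range. The reaction energy with zero-point energy of a further step of this class is estimated by its electronic reaction energy plus 0.8 kcal/mol, the margin being 0.3 kcal/mol (how far that range reaches from its median); the two margins come from how far the corrections scatter; the error of the level itself is in neither. On this step the coarser rule adds nothing: 6.8 kcal/mol against 7.6 kcal/mol computed, 0.8 kcal/mol apart, inside the coarser rule's margin of 1.8 kcal/mol. With the class's median, 6.8 kcal/mol plus 0.8 kcal/mol, the estimate for this step, 7.6 kcal/mol, meets the computed value to the tenth; of the two the class's rule lands nearer.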